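`Brc1ccc(S[C:8]([O:1][CH2:3][CH:7]=[CH2:9])=[S:4])cc1`

Six atoms, S4, C8, O1, C3, C7 and C9, make up the ring in which the bonds change at the saddle point of the reaction `Brc1ccc(S[C:8]([O:1][CH2:3][CH:7]=[CH2:9])=[S:4])cc1>>Brc1ccc(S[C:8](=[O:1])[S:4][CH2:9][CH:7]=[CH2:3])cc1`. As drawn, from left to right, this step is a concerted [3,3] rearrangement of an O-allylic thiono compound to the S-allylic thiolo compound. At the saddle point these six atoms lie roughly as in the boat form of cyclohexane. The reactant is a dithiocarbonate ester. Its carbon C8 carries three heteroatoms: O1 by a single bond, S4 by a double bond, and a further sulfur by a single bond. That further sulfur bears a para-bromophenyl ring. O1 bears the allyl group, in which the methylene carbon C3 is bonded to O1 and to the methine carbon C7, and C7 is joined by a double bond to the terminal methylene carbon C9. Across the step, O1-C3 breaks and S4-C9 forms. C8-O1 rises to a double bond and S4-C8 drops to a single bond. C3-C7 rises to a double bond and C7-C9 drops to a single bond. In the product, C8 is a carbonyl carbon bearing two sulfur atoms, S4 bears the allyl group through C9, and C3 is the new terminal methylene carbon.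

Measured from the reactant at its lowest located minimum, the two barriers share one level, B3LYP-D3(BJ)/def2-SVP, which also gave geometries and harmonic frequencies; the gas counts as ideal, 1 atm, 298.15 K; in this class one molecule passes through the saddle point. Three terms lead from the electronic barrier to the free energy of activation: zero-point energy, thermal enthalpy, and minus the temperature times the entropy, each as a change. This step's barrier is 26.3 kcal/mol in electronic energy and 25.1 kcal/mol in free energy: a correction of -1.2 kcal/mol. Counted over 236 of the class's steps, the correction has a median of -0.9 kcal/mol; the middle four fifths reach from -1.6 kcal/mol to -0.1 kcal/mol; the step told here lies inside that range. The rule to carry over: electronic barrier less 0.9 kcal/mol gives the barrier in free energy, within 0.8 kcal/mol for at least four in five counted steps. Here: 25.4 kcal/mol with the median correction, 25.1 kcal/mol by the calculation: 0.3 kcal/mol apart, inside the margin.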